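The question is which bonds change in the step `C[B:3](C)[C@@H:4]1[CH:9]=[CH:1][CH:2]=[C:6]1c1ccccc1>>C[B:3](C)[C@H:9]1[CH:4]=[C:6](c2ccccc2)[CH:2]=[CH:1]1` and what barrier it has. As drawn, the reactant `C[B:3](C)[C@@H:4]1[CH:9]=[CH:1][CH:2]=[C:6]1c1ccccc1` is a five-membered carbon ring in which C4 bears a dimethylboryl group and one hydrogen, while its ring neighbour C6 bears the phenyl group. The step drawn here, read from left to right, is a [1,5]-sigmatropic shift of a boryl group around a cyclopentadiene ring. C4 is the one saturated carbon of the ring, joined by single bonds to B3, to its hydrogen, to C6 and to C9. C9 and C1 each bear one hydrogen and are linked by the double bond C9-C1. C2 also bears one hydrogen, and the other ring double bond, C2-C6, ends at the phenyl-bearing carbon. Between these two double bonds stands the single bond C1-C2. B3 carries its two methyl groups besides the bond to C4, and it bears three carbon substituents on both sides of the arrow. In this step B3-C4 breaks and the new bond B3-C9 forms, with B3 passing to the adjacent ring carbon. In the ring, C9-C1 drops to a single bond and C2-C6 drops to a single bond. C1-C2 rises to a double bond and C4-C6 rises to a double bond. The two methyl groups and the phenyl group stay on the atoms that bear them in the reactant. The product `C[B:3](C)[C@@H:9]1[CH:1]=[CH:2][C:6](c2ccccc2)=[CH:4]1` has C9 as its saturated ring carbon, bearing the dimethylboryl group and one hydrogen, and C4, now bearing its hydrogen and a double bond to C6, stands between C9 and the phenyl-bearing C6. Both barriers are electronic energies in the gas phase, counted from the reactant at its lowest located minimum, on geometries from B3LYP-D3(BJ)/def2-SVP. This step's barrier is 3.0 kcal/mol at M06-2X/def2-TZVP and 3.6 kcal/mol at ωB97M-V/def2-TZVP: it moves by +0.6 kcal/mol. That move has a median of +0.6 kcal/mol in its class (44 steps computed alike) and runs from 0.0 kcal/mol to +0.9 kcal/mol in eight of ten: this step lies inside that span. What to allow for on a next step of this class computed alike: 0.6 kcal/mol around the barrier at M06-2X/def2-TZVP with the class's median added, as in eight of ten or more of these steps. For this step the sum is 3.6 kcal/mol and the barrier at ωB97M-V/def2-TZVP 3.6 kcal/mol: 0.0 kcal/mol apart, within the allowance; with nothing added the two barriers lie 0.6 kcal/mol apart; this step is itself among the 44 steps counted.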